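`Clc1ccc(-c2ncc([C:5](Cc3cncc(Br)c3)=[O:4])o2)cc1.[RuH:6]<-1<-2<-3<-4<-56(<-[NH:1](C)CC[O]6)<-[cH]6[cH]1[c]2([cH]3[cH]4[c]56C(C)C)C`

I begin with what stays put. The oxazole keeps its chlorophenyl group on both sides, and C5 keeps its methylene group with the bromopyridine ring at the end. The chlorine and the bromine sit untouched as well. Here is the step: `Clc1ccc(-c2ncc([C:5](Cc3cncc(Br)c3)=[O:4])o2)cc1.[RuH:6]<-1<-2<-3<-4<-56(<-[NH:1](C)CC[O]6)<-[cH]6[cH]1[c]2([cH]3[cH]4[c]56C(C)C)C>>Clc1ccc(-c2ncc([C@H:5](Cc3cncc(Br)c3)[OH:4])o2)cc1.[Ru:6]1<-2<-3<-4<-5<-6(<-[c]7([cH]2[cH]3[c]4(C(C)C)[cH]5[cH]67)C)[O]CC[N:1]1C`

As drawn, the step is a transfer of two hydrogens, one from ruthenium and one from nitrogen, to a carbonyl group. At the start Ru6 holds cymene and an amino alkoxide. My eye goes to H6 on Ru6 and H1 on N1. On the ketone I look at C5 and O4, joined to each other at the start. As the drawing has it, C5-H6 and O4-H1 form while Ru6-H6 and N1-H1 break. The neural network potential OrbMol v2 supplied both energies and geometries. At the start and at the end the two drawn molecules form one complex.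

The forecaster saw the structures, the type of step, the method and a remark on the start, and no number. The forecaster read the start as a saturated, electron-rich metal hydride, with an acidic proton H1 on the amine and an alkoxide oxygen pushing density onto the metal. It judged C5 a good hydride acceptor, activated by the electron-poor oxazole ring and the chlorophenyl group beyond it. It expected O4 to lie already against H1 in the start, and it reasoned that little reorganisation was needed. It expected one concerted, asynchronous outer-sphere transfer, with the hydride leading and the proton following late, and it judged the barrier small. It reasoned that the amido nitrogen and the alkoxide oxygen would both feed the emptied metal, and that the new alcohol would cling to a basic site, leaving the step mildly downhill. It placed the saddle point early to intermediate, with the hydride still far from C5 and only a little way off the metal.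

Now I turn to the calculation. I take the hydride first. At the saddle point C5-H6 stands at 1.39 Å, and at the transition state Ru6-H6 comes to 1.76 Å. The guess of 1.60 Å for C5-H6 in the transition state came out 0.21 Å too long. For Ru6-H6 at the saddle point the guess was 1.72 Å, 0.04 Å too short. Next I take the proton. O4-H1 measures 1.71 Å in the transition state, and at the saddle point N1-H1 comes to 1.04 Å. Then I check the frame around these atoms. At the saddle point O4-C5 reads 1.27 Å. Ru6-N1 is 2.14 Å in the transition structure. At the transition state the angle Ru6-H6-C5 comes to 152°, and at the saddle point the angle N1-H1-O4 comes to 160°. No bond lengths are given for the start and the end, as too few were checked. A stop on the way, at an ion pair in which only the hydride has moved, is not ruled out by this method, and it would mean a second saddle point.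

Now for the energies. OrbMol v2 was fitted to ωB97M-V/def2-TZVPD, and a small network taught at that level on similar steps corrected the electronic energies. I set my scale before I read anything. Gas-phase electronic energy is meant, counted from the first minimum. I read an activation barrier of 12.7 kcal/mol. The barrier is counted from a single conformer and arrangement of the partners, and a lower one is not ruled out. For the barrier the guess came to 6.0 kcal/mol, 6.7 kcal/mol too low. The step ends 2.6 kcal/mol below its start. That leaves an activation barrier of 15.3 kcal/mol for the way back. The guess for the end minus the start, -3.0 kcal/mol, came out 0.4 kcal/mol too low. I keep my last notes for the limits of these numbers. Electronic energies include no zero-point energy, and a hydrogen moves in this step. Just this one step of the cycle was calculated.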